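Notes to self on the hydrogen shift in `Nc1c[cH:9][nH:6]n1`, going to `NC1=N[NH2+:6][C-:9]=C1`. Start with what is drawn. The ring has five atoms. C9 carries H9 and is bonded directly to N6, which already bears a hydrogen of its own. The other ring nitrogen sits on the far side of N6, and the amino group hangs on the ring carbon next to that nitrogen, so it is not attached to either reacting atom. In the product N6 has two hydrogens and a formal positive charge, and C9 has none and a formal negative charge. C9-H9 breaks and N6-H9 forms. H9 moves between two atoms that are themselves bonded, so the reacting atoms H9, C9 and N6 make a ring of three at the transition state.

What would one expect from the drawings alone? The forecaster reasoned that the amino group would be too remote to take part directly. It reasoned that a hydrogen bridging two directly bonded atoms could not be well bonded to either partner, so the crossing should be expensive. The forecaster argued that the product separates charge and should lie uphill of the reactant, so the transition state was expected to be late. The forecaster pictured the bond from carbon to H9 as essentially gone there while the bond from nitrogen to H9 would still be forming, so it expected C9-H9 to change before N6-H9. The forecaster thought that no intermediate would intervene, so the hydrogen should slide across in one stage. On the height, the forecaster guessed a cost above that of a simple proton transfer.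

Now along the path. Conventions for everything below: the level is B3LYP-D3(BJ)/def2-SVP in the gas phase and the energies are given in electronic energy, unless something else is named; a barrier is counted from the minimum at the reactant end of the path. Also, the bond orders are of Wiberg's kind, in the IAO basis.

Where does H9 stand on the reactant side of the stretch? At this level, 19% into the stretch of the path in which the bonds change, the energy at B3LYP-D3(BJ)/def2-SVP stands at 64.2 kcal/mol; N6-H9 is 1.53 Å long (bond order 0.11), C9-H9 is 1.19 Å long (0.80).

Next thing to look at is the top. The calculation gives a barrier of 85.1 kcal/mol in electronic energy above the minimum at the reactant end of the path at B3LYP-D3(BJ)/def2-SVP in the gas phase and, beside it, a barrier of 82.6 kcal/mol in electronic energy above the minimum at the reactant end of the path at ωB97M-V/def2-TZVP//B3LYP-D3(BJ)/def2-SVP in the gas phase. On the height: the blind forecast of 65.0 kcal/mol for the barrier in electronic energy above the minimum at the reactant end of the path at B3LYP-D3(BJ)/def2-SVP in the gas phase came out 20.1 kcal/mol too low.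

Where along the stretch does that top sit? At this level, the transition state comes at 56% of the stretch of the path in which the bonds change. On the position: the blind forecast that the transition state would be late does not hold: the transition state is central.

How do the two bonds to H9 share the move? The calculation finds that C9-H9 is half changed at 48% of the stretch of the path in which the bonds change, and that N6-H9 is half changed at 52% of that stretch. On the sequence: the blind forecast that C9-H9 would change before N6-H9 along the path stays open: the calculation does not settle it.

Then the product side, where the question is what remains between H9 and its old partner. At this level, 92% into the stretch of the path in which the bonds change, the energy at B3LYP-D3(BJ)/def2-SVP stands at 74.4 kcal/mol; N6-H9 is 1.05 Å long (bond order 0.79), C9-H9 is 1.73 Å long (0.07).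

Last point for these notes, the form of the path as a whole: the blind forecast that the path would run in one stage holds: the path has a single stage.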